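Question: how high is the barrier of the step `[CH:6]#[N+:2][CH2-:5].C[C:7]#[C:8]c1cccc(C(F)(F)F)c1>>C[C:7]1=[C:8](c2cccc(C(F)(F)F)c2)[CH2:5][N:2]=[CH:6]1`, and how does that number move with the level of theory?

On the left, the first partner has N2 in the middle, with a formal positive charge. N2 is triple-bonded to C6, which bears one hydrogen, and single-bonded to C5, a methylene end with a formal negative charge. In the second partner, C7 and C8 share a triple bond. C7 carries a methyl group, and C8 carries an aryl ring with a trifluoromethyl group on it. Two bonds form, C6-C7 and C5-C8, and C7-C8 and N2-C6 are drawn as double bonds on the right. The product holds a five-membered ring.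

As drawn, from left to right, this step is a 1,3-dipolar cycloaddition of a nitrile ylide to an alkyne.

The forecaster reasoned that this dipole would be among the most reactive of its kind. It thought that the gap between the frontier orbitals of dipole and alkyne would be very small. The forecaster expected that bending the linear dipole toward the bond-forming geometry would cost little. It reasoned that the methyl group and the aryl ring would push the barrier above that of a terminal alkyne. Partly twisting the aryl ring out of conjugation should add to the climb. The stabilisation of the complex would also have to be given back.

For the energy of the whole step, the forecaster reasoned that two pi bonds would be traded for two new single bonds. It argued that the alkyne pi bond would be weak beside the bonds formed. It also expected the product to gain from a conjugated pair of double bonds in its ring.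

Energies are given in electronic energy at ωB97M-V/def2-TZVP//B3LYP-D3(BJ)/def2-SVP in the gas phase, unless something else is named, and a barrier is counted from the complex of the two partners. The calculation finds a barrier in electronic energy above the complex of the two partners at ωB97M-V/def2-TZVP//B3LYP-D3(BJ)/def2-SVP in the gas phase that comes to 13.9 kcal/mol. For the height of the climb, the blind forecast of 12.0 kcal/mol for the barrier in electronic energy above the complex of the two partners at ωB97M-V/def2-TZVP//B3LYP-D3(BJ)/def2-SVP in the gas phase was 1.9 kcal/mol too low, which counts as a hit.

The same geometries can be taken to other levels. With the saddle point and the minima on both sides kept as optimised at B3LYP-D3(BJ)/def2-SVP, the barrier in electronic energy above the complex of the two partners in the gas phase comes to 13.1 kcal/mol at B3LYP-D3(BJ)/def2-SVP, 12.3 kcal/mol at B3LYP-D3(BJ)/6-31G(d), 11.5 kcal/mol at PBE0-D3(BJ)/def2-SVP, 14.9 kcal/mol at ωB97X-D/def2-SVP and 13.9 kcal/mol at ωB97M-V/def2-TZVP.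

The shifts come next. Set against B3LYP-D3(BJ)/def2-SVP, B3LYP-D3(BJ)/6-31G(d)//B3LYP-D3(BJ)/def2-SVP moves the barrier, counted from the complex of the two partners, by 0.8 kcal/mol, which counts as about the same, both in electronic energy in the gas phase. Among the other functionals, set against B3LYP-D3(BJ)/def2-SVP, PBE0-D3(BJ)/def2-SVP//B3LYP-D3(BJ)/def2-SVP lowers the barrier, counted from the complex of the two partners, by 1.6 kcal/mol, both in electronic energy in the gas phase. In the last comparison, set against B3LYP-D3(BJ)/def2-SVP, ωB97X-D/def2-SVP//B3LYP-D3(BJ)/def2-SVP raises the barrier, counted from the complex of the two partners, by 1.8 kcal/mol, both in electronic energy in the gas phase.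

What remains is where the step leads. The step ends with a reaction energy in electronic energy between the minima at the two ends of the path at ωB97M-V/def2-TZVP//B3LYP-D3(BJ)/def2-SVP in the gas phase that comes to -89.1 kcal/mol. It also has a reaction energy in electronic energy between the minima at the two ends of the path at B3LYP-D3(BJ)/def2-SVP in the gas phase that comes to -83.9 kcal/mol. The blind forecast of -78.0 kcal/mol for the reaction energy in electronic energy between the minima at the two ends of the path at ωB97M-V/def2-TZVP//B3LYP-D3(BJ)/def2-SVP in the gas phase was 11.1 kcal/mol too high.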